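Student: When someone quotes "the barrier" for `CC(C)[C:1]1=[CH:9][CH:8]=[CH:2][CH2:4][S:7]1>>CC(C)[C:1](/[CH:9]=[CH:8]\[CH:2]=[CH2:4])=[S:7]`, which number do they mean, and how many numbers are there to choose from?

Tutor: Let us begin with the bonds. S7-C4 breaks. S7-C1 rises to a double bond, C4-C2 rises to a double bond, and C8-C9 rises to a double bond. C2-C8 drops to a single bond, and C9-C1 drops to a single bond. The drawn ring has six members, and the isopropyl group stays on the carbon that ends up bonded doubly to sulfur.

The step drawn here, read from left to right, is a six-electron ring opening of a 2H-thiopyran, in which the bond from sulfur to the saturated ring carbon breaks, to an open-chain thiocarbonyl compound with a cis middle double bond.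

Now, what do we want to know? How high is the saddle point above the reactant? Does that figure change with the kind of energy? From which point does the count start? And where does the step lead?

Let us fix our terms before any figure. Here the level is ωB97M-V/def2-TZVP//B3LYP-D3(BJ)/def2-SVP in the gas phase, energies are told in electronic energy and a barrier is measured from the reactant at its lowest located minimum, save where something else is named.

The bare electronic energy is where we start, and the calculation has a 33.8 kcal/mol barrier in electronic energy above the reactant at its lowest located minimum at ωB97M-V/def2-TZVP//B3LYP-D3(BJ)/def2-SVP in the gas phase. Next we bring in zero-point energy, which gives a 32.5 kcal/mol barrier in electronic energy with zero-point energy above the reactant at its lowest located minimum at ωB97M-V/def2-TZVP//B3LYP-D3(BJ)/def2-SVP in the gas phase. As a shift, going from electronic energy to electronic energy with zero-point energy at B3LYP-D3(BJ)/def2-SVP in the gas phase lowers the barrier, counted from the reactant at its lowest located minimum, by 1.3 kcal/mol.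

The enthalpy of activation is the enthalpy of the transition state minus the enthalpy of the reactant. For this step we get a 32.6 kcal/mol barrier in enthalpy above the reactant at its lowest located minimum at ωB97M-V/def2-TZVP//B3LYP-D3(BJ)/def2-SVP in the gas phase.

Free energy is the next kind, and its harmonic form stands at a 32.2 kcal/mol barrier in free energy (harmonic, 1 atm) above the reactant at its lowest located minimum at ωB97M-V/def2-TZVP//B3LYP-D3(BJ)/def2-SVP in the gas phase. As a shift, going from electronic energy to free energy (harmonic, 1 atm) at B3LYP-D3(BJ)/def2-SVP in the gas phase lowers the barrier, counted from the reactant at its lowest located minimum, by 1.6 kcal/mol. The standard state is a further choice, and switching it gives a 32.2 kcal/mol barrier in free energy (harmonic, 1 M) above the reactant at its lowest located minimum at ωB97M-V/def2-TZVP//B3LYP-D3(BJ)/def2-SVP in the gas phase.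

The treatment of low modes is another choice. With the low modes after Grimme, the figure is a 32.4 kcal/mol barrier in free energy (low modes after Grimme, 1 atm) above the reactant at its lowest located minimum at ωB97M-V/def2-TZVP//B3LYP-D3(BJ)/def2-SVP in the gas phase. Switching the standard state there as well brings us to a 32.4 kcal/mol barrier in free energy (low modes after Grimme, 1 M) above the reactant at its lowest located minimum at ωB97M-V/def2-TZVP//B3LYP-D3(BJ)/def2-SVP in the gas phase.

Now for the starting point. Every barrier so far is counted from the zero named at the outset. The minimum at the reactant end of the path is a starting point of its own, and from it the computed figure is a 33.4 kcal/mol barrier in electronic energy above the minimum at the reactant end of the path at ωB97M-V/def2-TZVP//B3LYP-D3(BJ)/def2-SVP in the gas phase.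

Finally, where does the step lead?

The step has a reaction energy that comes to 26.5 kcal/mol in electronic energy between the minima at the two ends of the path at ωB97M-V/def2-TZVP//B3LYP-D3(BJ)/def2-SVP in the gas phase.

It has a reaction energy that comes to 21.0 kcal/mol in electronic energy between the minima at the two ends of the path at B3LYP-D3(BJ)/def2-SVP in the gas phase.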